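I read the drawing before anything else: `CS[c:1]1o[cH:5][cH:8][cH:3]1.CC(=O)OC[CH:7]=[O:6]>>CS[C@:1]12O[C@H:5]([CH:8]=[CH:3]1)[O:6][C@@H:7]2COC(C)=O`. The five-membered ring `CS[c:1]1[cH:3][cH:8][cH:5]o1` carries a methylthio group on C1, and C1 is a reacting atom. C5, the other carbon beside the ring oxygen, carries a hydrogen. On the aldehyde `CC(=O)OC[CH:7]=[O:6]`, C7 carries the acetoxymethyl group. The second member swaps that partner for `[O:6]=[CH:7]C(F)F`, where C7 carries a difluoromethyl group. Nothing else differs.

I note the place of the change. The varied group sits directly on C7, an atom that gains a bond. O6 is bonded to C7 and carries no group of its own.

Two bonds form: C1-C7 and C5-O6. C7-O6 drops to a single bond. C3-C8 rises to a double bond, and C1-C3 and C8-C5 drop to single bonds. The product is the bridged `CS[C@]12C=C[C@H](O[C@@H]1COC(C)=O)O2`.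

Now the open questions. How high is the barrier in each member? Does the swap on C7 touch the length of C1-C7, the bond that grows from that very atom? Does it reach C5-O6 at the other end of the ring? Where does each reaction end?

I fix the terms for energies now: energies are given in electronic energy at ωB97M-V/def2-TZVP//B3LYP-D3(BJ)/def2-SVP in the gas phase and a barrier is counted from the separated molecules, unless something else is named. The barrier comes next. From the difluoromethyl member to the acetoxymethyl member the barrier in electronic energy above the separated molecules at ωB97M-V/def2-TZVP//B3LYP-D3(BJ)/def2-SVP in the gas phase goes up by 2.5 kcal/mol, from 18.4 kcal/mol to 20.9 kcal/mol.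

Now the transition states, one member at a time. The group stands on C7. I ask about C1-C7, then C5-O6. The calculation has 1.92 Å for C1-C7 and 1.94 Å for C5-O6 at the transition state of the acetoxymethyl member. Beside it stands 1.91 Å for C1-C7 and 1.97 Å for C5-O6 at the transition state of the difluoromethyl member.

I also want the progress of the bonds, and I settle the terms for that: bond orders are Wiberg bond orders in the IAO basis, at B3LYP-D3(BJ)/def2-SVP. How far have the two new bonds come, and how evenly? The two members are about the same in the C1-C7 distance, the mean share of their change in bond order that the two forming bonds have made and the synchronicity, all at the transition state. And the position of the saddle point along the path? The transition state is central in both members.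

I move to the far end of the path, with both products closed. The reaction energy in electronic energy between the separate, relaxed molecules of the two sides at ωB97M-V/def2-TZVP//B3LYP-D3(BJ)/def2-SVP in the gas phase for the difluoromethyl member, -3.8 kcal/mol, is lower than that for the acetoxymethyl member, -1.4 kcal/mol.

One question remains. At the level of the geometry itself, what are the two barriers? The barrier in electronic energy above the separated molecules at B3LYP-D3(BJ)/def2-SVP in the gas phase for the difluoromethyl member, 16.1 kcal/mol, is lower than that for the acetoxymethyl member, 17.9 kcal/mol.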